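A: Start with the drawn structures, `CC[C:1](=[O:9])/[CH:3]=[C:6](/C)[O:7][C:8](=O)c1ccoc1` and `CC[C:1](=[O:9])/[CH:3]=[C:6](/C)[O:7][C:8](=O)c1ccc(Cl)cc1`. C8 is the ester carbonyl carbon, and it carries the ring: a 3-furyl group in one member, a 4-chlorophenyl group in the other. O7 links C8 to C6, which also bears a methyl group. O9 is the ketone oxygen on C1, which also bears an ethyl group.

B: Which bonds have to change?

A: O9-C8 forms and O7-C8 breaks in the same step, so the acyl group moves from one oxygen to the other. The 3-furyl member runs as `CC[C:1](=[O:9])/[CH:3]=[C:6](/C)[O:7][C:8](=O)c1ccoc1>>CC/[C:1]([O:9][C:8](=O)c1ccoc1)=[CH:3]/[C:6](C)=[O:7]`.

B: Then the varied group stands on the atom shared by both bonds. What would one have expected from that?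

A: The forecaster expected the 4-chlorophenyl ring to make C8 a little more electrophilic by weak inductive withdrawal. The forecaster reasoned that the net push of the 3-furyl ring toward C8 would be small and close to that of the weakly withdrawing benzene ring. The forecaster concluded that the two barriers would be about the same and that any edge for the 4-chlorophenyl member would be very slight.

B: Now the energies.

A: What follows is electronic energy at ωB97M-V/def2-TZVP on geometries from B3LYP-D3(BJ)/def2-SVP in the gas phase wherever nothing else is named, with each barrier counted from the reactant at its lowest located minimum. The blind forecast that the two barriers would come out about the same does not hold: the barrier in electronic energy above the reactant at its lowest located minimum at ωB97M-V/def2-TZVP//B3LYP-D3(BJ)/def2-SVP in the gas phase for the 4-chlorophenyl member, 16.2 kcal/mol, is lower than that for the 3-furyl member, 17.9 kcal/mol. Between the members, the barrier in electronic energy above the reactant at its lowest located minimum at ωB97M-V/def2-TZVP//B3LYP-D3(BJ)/def2-SVP in the gas phase of the 3-furyl member lies 1.7 kcal/mol above that of the 4-chlorophenyl member. For the size of that gap, the blind forecast of 0.5 kcal/mol for the gap between the two barriers in electronic energy above the reactant at its lowest located minimum at ωB97M-V/def2-TZVP//B3LYP-D3(BJ)/def2-SVP in the gas phase came out 1.2 kcal/mol too small.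

B: Take the two bonds at C8 in each transition state. How far has each come?

A: By bond order is meant the Wiberg bond order in the IAO basis, by charge the IAO charge, at B3LYP-D3(BJ)/def2-SVP. O7-C8 and O9-C8 are about equally far along at the transition state of the 3-furyl member. O9-C8 and O7-C8 are about equally far along at the transition state of the 4-chlorophenyl member.

B: And the position of the saddle point along the path?

A: The transition state is central in both members.

B: What about the charges on the three reacting atoms, and how evenly the bonds change?

A: The two members are about the same in the mean share of their change in bond order that the two forming and breaking bonds have made, the charge on O9, the charge on O7, the charge on C8 and the synchronicity, all at the transition state.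

B: Where does the step end?

A: The reaction energy in electronic energy between the separate, relaxed molecules of the two sides at ωB97M-V/def2-TZVP//B3LYP-D3(BJ)/def2-SVP in the gas phase for the 4-chlorophenyl member, 0.4 kcal/mol, and that for the 3-furyl member, 0.4 kcal/mol, are about the same.

B: What do the geometry calculations give on their own?

A: They give a 16.4 kcal/mol barrier in electronic energy above the reactant at its lowest located minimum at B3LYP-D3(BJ)/def2-SVP in the gas phase for the 3-furyl member. Beside it stands a 15.4 kcal/mol barrier in electronic energy above the reactant at its lowest located minimum at B3LYP-D3(BJ)/def2-SVP in the gas phase for the 4-chlorophenyl member.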